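`C[c:3]1[n:7][n:4](-c2cccc(C(=O)C(F)(F)F)c2)[c:2](=O)[o:9]1`

Start with what sits on the ring atoms. C3 carries a methyl group. N4 carries a benzene ring with a trifluoroacetyl group in the meta position. C2 carries an exocyclic oxygen as a carbonyl group, and O9 links C2 to C3. The ring of the reactant has five atoms.

What happens to that ring? The reaction as drawn is `C[c:3]1[n:7][n:4](-c2cccc(C(=O)C(F)(F)F)c2)[c:2](=O)[o:9]1>>C[C:3]#[N+:7][N-:4]c1cccc(C(=O)C(F)(F)F)c1.O=[C:2]=[O:9]`. Two bonds break, C3-O9 and N4-C2, and no bond forms. As drawn, from left to right, this step is a loss of carbon dioxide from a 1,3,4-oxadiazol-2(3H)-one to a nitrile imine.

What should the step cost? The forecaster reasoned that carbon dioxide would supply the driving force. It expected the nitrile imine to be a high-energy dipole. It thought the aryl group on N4 would delocalize the negative character. It expected the trifluoroacetyl group to pull further on that density. The methyl group on C3 was thought to support the positive end. The forecaster concluded that the step would be uphill in electronic energy. The forecaster reasoned that the barrier would come from two sigma bonds breaking at once. It expected the ring to give up its delocalization before the carbon dioxide had formed.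

How high is the saddle point? The level is ωB97M-V/def2-TZVP//B3LYP-D3(BJ)/def2-SVP in the gas phase and the energies are given in electronic energy, unless something else is named; a barrier is counted from the reactant at its lowest located minimum. The calculation gives a barrier of 58.9 kcal/mol in electronic energy above the reactant at its lowest located minimum at ωB97M-V/def2-TZVP//B3LYP-D3(BJ)/def2-SVP in the gas phase. The blind forecast of 37.0 kcal/mol for the barrier in electronic energy above the reactant at its lowest located minimum at ωB97M-V/def2-TZVP//B3LYP-D3(BJ)/def2-SVP in the gas phase came out 21.9 kcal/mol too low.

What does the choice of energy change? The first step away from the bare figure leads to a barrier of 55.3 kcal/mol in electronic energy with zero-point energy above the reactant at its lowest located minimum at ωB97M-V/def2-TZVP//B3LYP-D3(BJ)/def2-SVP in the gas phase. Next in line stands a barrier of 56.2 kcal/mol in enthalpy above the reactant at its lowest located minimum at ωB97M-V/def2-TZVP//B3LYP-D3(BJ)/def2-SVP in the gas phase. The step then has a barrier of 53.1 kcal/mol in free energy (harmonic, 1 atm) above the reactant at its lowest located minimum at ωB97M-V/def2-TZVP//B3LYP-D3(BJ)/def2-SVP in the gas phase.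

The standard state of a free energy names the reference that every species is taken at: a fixed concentration for a dissolved species, a fixed pressure for a gas. Moved to the other standard state, the saddle point stands at a barrier of 53.1 kcal/mol in free energy (harmonic, 1 M) above the reactant at its lowest located minimum at ωB97M-V/def2-TZVP//B3LYP-D3(BJ)/def2-SVP in the gas phase. Another treatment of the low modes yields a barrier of 53.9 kcal/mol in free energy (low modes after Grimme, 1 atm) above the reactant at its lowest located minimum at ωB97M-V/def2-TZVP//B3LYP-D3(BJ)/def2-SVP in the gas phase. Its counterpart at the other standard state is a barrier of 53.9 kcal/mol in free energy (low modes after Grimme, 1 M) above the reactant at its lowest located minimum at ωB97M-V/def2-TZVP//B3LYP-D3(BJ)/def2-SVP in the gas phase.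

What do other functionals make of the same geometries? The barrier in electronic energy above the reactant at its lowest located minimum in the gas phase, always with the saddle point and the minima on both sides as optimised at B3LYP-D3(BJ)/def2-SVP, comes to 53.4 kcal/mol at B3LYP-D3(BJ)/def2-SVP, 61.7 kcal/mol at M06-2X/6-31G(d), 59.4 kcal/mol at PBE0-D3(BJ)/def2-SVP, 58.4 kcal/mol at ωB97X-D/def2-TZVP and 58.9 kcal/mol at ωB97M-V/def2-TZVP. Set against the geometry's own level, going from B3LYP-D3(BJ)/def2-SVP to M06-2X/6-31G(d)//B3LYP-D3(BJ)/def2-SVP, in electronic energy in the gas phase, raises the barrier, counted from the reactant at its lowest located minimum, by 8.3 kcal/mol. In the same comparison, going from B3LYP-D3(BJ)/def2-SVP to PBE0-D3(BJ)/def2-SVP//B3LYP-D3(BJ)/def2-SVP, in electronic energy in the gas phase, raises the barrier, counted from the reactant at its lowest located minimum, by 6.0 kcal/mol. The third comparison runs likewise: going from B3LYP-D3(BJ)/def2-SVP to ωB97X-D/def2-TZVP//B3LYP-D3(BJ)/def2-SVP, in electronic energy in the gas phase, raises the barrier, counted from the reactant at its lowest located minimum, by 5.0 kcal/mol.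

How does a surrounding continuum act on the saddle point? For one medium, going from the gas phase to a conductor-like polarizable continuum model of acetonitrile at B3LYP-D3(BJ)/def2-SVP, in electronic energy, lowers the barrier, counted from the reactant at its lowest located minimum, by 3.8 kcal/mol, and going from the gas phase to the SMD (solvation model based on density) continuum model of acetonitrile at B3LYP-D3(BJ)/def2-SVP, in electronic energy, lowers the barrier, counted from the reactant at its lowest located minimum, by 3.6 kcal/mol. For the second medium, going from the gas phase to a conductor-like polarizable continuum model of toluene at B3LYP-D3(BJ)/def2-SVP, in electronic energy, lowers the barrier, counted from the reactant at its lowest located minimum, by 2.0 kcal/mol, and going from the gas phase to the SMD (solvation model based on density) continuum model of toluene at B3LYP-D3(BJ)/def2-SVP, in electronic energy, lowers the barrier, counted from the reactant at its lowest located minimum, by 1.9 kcal/mol.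

Where does the step lead? The calculation finds a 42.4 kcal/mol reaction energy in electronic energy between the minima at the two ends of the path at ωB97M-V/def2-TZVP//B3LYP-D3(BJ)/def2-SVP in the gas phase. The geometry's own level has a 36.9 kcal/mol reaction energy in electronic energy between the minima at the two ends of the path at B3LYP-D3(BJ)/def2-SVP in the gas phase. The last figure is a 46.9 kcal/mol reaction energy in electronic energy between the separate, relaxed molecules of the two sides at ωB97M-V/def2-TZVP//B3LYP-D3(BJ)/def2-SVP in the gas phase. The blind forecast of 15.0 kcal/mol for the reaction energy in electronic energy between the separate, relaxed molecules of the two sides at ωB97M-V/def2-TZVP//B3LYP-D3(BJ)/def2-SVP in the gas phase came out 31.9 kcal/mol too low.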